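Two groups sit on the five-membered ring of the reactant in `C[Si](C)(C)O[C:8]1=[CH:2][C@@H:1](C)[S:3](=O)(=O)[CH2:6]1>>C[Si](C)(C)O[C:8](/[CH:2]=[CH:1]/C)=[CH2:6].O=[S:3]=O`: a methyl group on C1 and a trimethylsilyloxy group on C8. The ring runs C1, C2, C8, C6, S3 and back to C1. C1 is a stereogenic carbon that carries the methyl group and one hydrogen, and it is bonded to S3 and C2. Next to it, C2 carries one hydrogen and a double bond to C8, which holds the silyloxy oxygen. C6 is a methylene carbon between C8 and S3, with no group of its own. S3 carries two oxygens, each by a double bond, and its other two bonds go to C1 and C6. In the reaction, C1-S3 and C6-S3 break, and S3 leaves with its two oxygens as sulfur dioxide. C2-C8 drops to a single bond, while C1-C2 rises to a double bond and C8-C6 rises to a double bond. The product is an open-chain diene with C6 as a methylene end, and C1 now bears its methyl group on a double bond drawn in the (E) form. For this reaction's class there is a card (a summary in numbers, counted over reactions of one class), made from 34 reactions that we computed ourselves; as drawn, each is a cheletropic loss of sulfur dioxide from a 3-sulfolene to a diene; without exception they start from a 3-sulfolene with groups at positions 2 and 3, or 2 and 4, or a 2-substituted or 2,2-disubstituted 3-sulfolene; the card takes, of each reaction, the path that forms the new stereogenic double bond in the (E) form. At ωB97M-V/def2-TZVP//B3LYP-D3(BJ)/def2-SVP in the gas phase, all energies are electronic; a barrier counts from the minimum at the reactant end of the path. Half of the card's barriers lie under 32.2 kcal/mol, half over it; the middle eight tenths reach from 28.8 kcal/mol to 37.3 kcal/mol. Tried on its own members, each left out in turn, the median of the others misses the calculated barrier by 2.6 kcal/mol on the mean; 47% of these estimates lie within two kcal/mol. For this reaction, left out of the count, the card says 32.2 kcal/mol. This reaction's calculated barrier is 29.4 kcal/mol. Against the card's middle eight tenths this barrier lies inside the span. The estimate came out 2.8 kcal/mol too high, a miss about as large as the card's mean error of 2.6 kcal/mol. Of the two breaking bonds the card counts, in each reaction, the shorter and the longer; at the saddle point, for the shorter breaking bond (C6-S3 here) eight of ten of the card's reactions have 2.07 Å to 2.28 Å, the card estimates 2.16 Å, and the calculation gives 2.05 Å; for the longer breaking bond (C1-S3 here) eight of ten of the card's reactions have 2.40 Å to 2.49 Å, the card estimates 2.46 Å, and the calculation gives 2.43 Å.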